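`COC(=O)[N-:2][N+:4](C)=[CH2:8].COB(OC)[C:7]#[CH:3]`

One change separates these two reactions: the group on C7 of the alkyne. It is dimethoxyboryl in `[CH:3]#[C:7]B(OC)OC` and 4-fluorophenyl in `[CH:3]#[C:7]c1ccc(F)cc1`. The dimethoxyboryl group puts a boron with two methoxy groups straight on C7; the 4-fluorophenyl group puts a benzene ring there, with its fluorine on the ring carbon opposite. C3, the other alkyne carbon, carries one hydrogen in both.

The partner stays the same, `[CH2:8]=[N+:4](C)[N-:2]C(=O)OC`: N2 holds the formal negative charge and the methoxycarbonyl group, N4 holds the formal positive charge and a methyl group, and C8 is a methylene end double-bonded to N4.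

Written out for the dimethoxyboryl alkyne, the reaction is `COC(=O)[N-:2][N+:4](C)=[CH2:8].COB(OC)[C:7]#[CH:3]>>COB(OC)[C:7]1=[CH:3][CH2:8][N:4](C)[N:2]1C(=O)OC`. Two bonds form, C8-C3 and N2-C7. C8-N4 drops to a single bond, and C3-C7, drawn triple in the alkyne, is drawn double in the product. The product `COB(OC)C1=CCN(C)N1C(=O)OC` has a five-membered ring. The 4-fluorophenyl alkyne gives `COC(=O)N1C(c2ccc(F)cc2)=CCN1C` in the same way. So the varied group stands directly on an atom that gains a bond.

What does that do to the barrier? At each transition state, which of the two new bonds has come further? What sits on C7 there, and on C3? Where does each step end?

For the energies: unless something else is named, an energy here is an electronic energy at ωB97M-V/def2-TZVP on geometries from B3LYP-D3(BJ)/def2-SVP in the gas phase, and a barrier is counted from the separated molecules. Comparing the two alkynes, going from the 4-fluorophenyl member to the dimethoxyboryl member lowers the barrier in electronic energy above the separated molecules at ωB97M-V/def2-TZVP//B3LYP-D3(BJ)/def2-SVP in the gas phase by 4.2 kcal/mol, from 6.6 kcal/mol to 2.4 kcal/mol.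

Now the transition states, one member at a time. Charges are IAO charges and bond orders are Wiberg bond orders in the IAO basis, at B3LYP-D3(BJ)/def2-SVP. The group stands on C7. The bond to ask about next is N2-C7, set against C8-C3. At the transition state of the dimethoxyboryl member, N2-C7 is less advanced than C8-C3. The other alkyne gets the same question: C8-C3 is further along than N2-C7 at the transition state of the 4-fluorophenyl member. Placing both on the path, the transition state is early in both members. Next, the shared measures of progress and charge: the two members are about the same in the mean share of their change in bond order that the two forming bonds have made, the charge on C8, the charge on N2 and the synchronicity, all at the transition state.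

Back to the carbon that bears the change: the charge on C7 at the transition state of the 4-fluorophenyl member, 0.01 e, is more positive than that at the transition state of the dimethoxyboryl member, -0.10 e. Its neighbour C3 shows a charge of -0.23 e on C3 at the transition state of the dimethoxyboryl member, beside a charge of -0.25 e on C3 at the transition state of the 4-fluorophenyl member.

Where the step ends comes next: the reaction energy in electronic energy between the separate, relaxed molecules of the two sides at ωB97M-V/def2-TZVP//B3LYP-D3(BJ)/def2-SVP in the gas phase for the 4-fluorophenyl member, -65.4 kcal/mol, is lower than that for the dimethoxyboryl member, -63.5 kcal/mol. For my later self, one more pair of barriers to hold beside the first: the barrier in electronic energy above the separated molecules at B3LYP-D3(BJ)/def2-SVP in the gas phase for the 4-fluorophenyl member, 0.0 kcal/mol, is higher than that for the dimethoxyboryl member, -4.7 kcal/mol.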